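`C[C:5]#[N+:2][N-:4]/[CH:9]=[C:6](/C(F)F)[CH3:8]`

H8-C5 has to form and H8-C8 has to break, in `C[C:5]#[N+:2][N-:4]/[CH:9]=[C:6](/C(F)F)[CH3:8]>>C/[CH:5]=[N:2]/[N:4]=[CH:9]\[C:6](C(F)F)=[CH2:8]`. So H8 leaves the methyl carbon C8 and lands on C5, the nitrile carbon, which keeps its own methyl group on the other side. Walking the chain from C8 through C6, C9, N4 and N2 to C5 counts six atoms. The rest of that chain reorganises around the move. C8-C6 rises to a double bond, C6-C9 drops to a single bond and C9-N4 rises to a double bond. N2-C5 is drawn triple on the left and double on the right. The formal charges drawn on N2 and N4 are gone on the right, and the difluoromethyl group stays on C6 throughout.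

The step drawn here, read from left to right, is a [1,6] shift of hydrogen from a methyl group, cis to the dipole on the far carbon of the vinyl group, to the nitrile carbon of an N-vinyl nitrile imine, giving an azine. This shift is one of two rival steps of this nitrile imine, and this calculation does not show it to beat the other, ring closure to a 4H-pyrazole.

Three questions for later me. How high is the saddle point? Where does that height land in each kind of energy? And from which minimum is it counted?

Convention, before any energy: energies are given in electronic energy at ωB97M-V/def2-TZVP//B3LYP-D3(BJ)/def2-SVP in the gas phase and a barrier is counted from the reactant at its lowest located minimum, unless something else is named. The bare electronic climb comes out as a barrier of 28.0 kcal/mol above the reactant at its lowest located minimum, in electronic energy at ωB97M-V/def2-TZVP//B3LYP-D3(BJ)/def2-SVP in the gas phase.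

Now through the kinds of energy, one term at a time. Zero-point energy is the vibrational energy that a molecule keeps even in its lowest vibrational state. With that term in, the step carries a barrier of 25.5 kcal/mol above the reactant at its lowest located minimum, in electronic energy with zero-point energy at ωB97M-V/def2-TZVP//B3LYP-D3(BJ)/def2-SVP in the gas phase. Enthalpy is next, with a barrier of 24.5 kcal/mol above the reactant at its lowest located minimum, in enthalpy at ωB97M-V/def2-TZVP//B3LYP-D3(BJ)/def2-SVP in the gas phase. Then comes harmonic free energy, with a barrier of 27.2 kcal/mol above the reactant at its lowest located minimum, in free energy (harmonic, 1 atm) at ωB97M-V/def2-TZVP//B3LYP-D3(BJ)/def2-SVP in the gas phase. Treating the low modes after Grimme brings a barrier of 26.9 kcal/mol above the reactant at its lowest located minimum, in free energy (low modes after Grimme, 1 atm) at ωB97M-V/def2-TZVP//B3LYP-D3(BJ)/def2-SVP in the gas phase. Now the standard state, with the harmonic treatment again: here the step has a barrier of 27.2 kcal/mol above the reactant at its lowest located minimum, in free energy (harmonic, 1 M) at ωB97M-V/def2-TZVP//B3LYP-D3(BJ)/def2-SVP in the gas phase. The low-mode treatment at that standard state comes to a barrier of 26.9 kcal/mol above the reactant at its lowest located minimum, in free energy (low modes after Grimme, 1 M) at ωB97M-V/def2-TZVP//B3LYP-D3(BJ)/def2-SVP in the gas phase.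

Where does the count begin? This is one molecule, so there is no complex and no separated pair to choose between. The minimum at the reactant end of the path is a starting point of its own. Counted from there, the step has a barrier of 25.3 kcal/mol above the minimum at the reactant end of the path, in electronic energy at ωB97M-V/def2-TZVP//B3LYP-D3(BJ)/def2-SVP in the gas phase.

That leaves where the step leads. The reaction has a -22.1 kcal/mol reaction energy between the minima at the two ends of the path, in electronic energy at ωB97M-V/def2-TZVP//B3LYP-D3(BJ)/def2-SVP in the gas phase. The path shows a -17.3 kcal/mol reaction energy between the minima at the two ends of the path, in electronic energy at B3LYP-D3(BJ)/def2-SVP in the gas phase.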